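I look at the drawing before anything else: `O=c1o[cH:8][cH:1][cH:7][c:5]1F.FC(F)(F)c1ccc([C:3]#[CH:9])cc1>>O=C1O[C@@H:8]2[CH:1]=[CH:7][C@@:5]1(F)[C:3](c1ccc(C(F)(F)F)cc1)=[CH:9]2`. C5 carries a fluorine atom and is bonded to the ring carbonyl carbon. C8 carries a hydrogen atom and is bonded to the ring oxygen. So the two reacting ends of the ring differ. C3 carries the aryl ring, and that ring bears a trifluoromethyl group in the para position. C9 carries only a hydrogen atom. C3 and C9 are joined by a triple bond in the drawing. Two bonds form: C5-C3 and C8-C9. They tie C5 and C8 to the former alkyne carbons, so a bridged bicycle closes. C7-C1 rises to a double bond, C3-C9 drops to a double bond, and C5-C7 and C1-C8 drop to single bonds. I can name the step now.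

As drawn, from left to right, this step is a Diels-Alder reaction of a 2-pyrone with an alkyne.

Here is what a forecaster would make of this. The forecaster reasoned that substituents on both C5 and C3 would hold that contact back. It expected C8-C9 to be further along at the transition state, with C5-C3 trailing. The forecaster expected both bonds to form in a single stage with no intermediate between them. The forecaster reasoned that an alkyne would be a poor partner and that the pyrone would have to give up conjugation. It expected both costs to show in the barrier. It expected a central transition state.

I turn to the calculation and walk the path from the reactant end. The level is B3LYP-D3(BJ)/def2-SVP in the gas phase and the energies are given in electronic energy, unless something else is named; a barrier is counted from the complex of the two partners. By bond order is meant the Wiberg bond order in the IAO basis, by charge the IAO charge. I fix my eye on C5-C3 and C8-C9. At 24% of the stretch of the path in which the bonds change the electronic energy at B3LYP-D3(BJ)/def2-SVP in the gas phase is 21.2 kcal/mol above the complex of the two partners, with C5-C3 at 2.65 Å (bond order 0.12), C8-C9 at 2.09 Å (0.33).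

Where does the transition state lie? The transition state comes at 31% of the stretch of the path in which the bonds change. The blind forecast that the transition state would be central does not hold: judged by how far the bond changes have come at the transition state, 33% on average (under 40% early, over 60% late), the transition state is early; the per cent of the stretch says where it lies on the way, which is another measure.

Do the bonds change together or one after the other? The blind forecast that C8-C9 would change before C5-C3 along the path holds: along the path C5-C3 lags behind C8-C9. I pin that down by the two new bonds. C8-C9 reaches half of its change at 32% of the stretch of the path in which the bonds change, and C5-C3 reaches half of its change at 63% of that stretch.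

On to the shape of the path. The blind forecast that the path would run in one stage holds: the path runs in one stage.

How high is the climb? The calculation gives a 26.7 kcal/mol barrier in electronic energy above the complex of the two partners at ωB97M-V/def2-TZVP//B3LYP-D3(BJ)/def2-SVP in the gas phase. Beside it stands a 22.3 kcal/mol barrier in electronic energy above the complex of the two partners at B3LYP-D3(BJ)/def2-SVP in the gas phase. The blind forecast of 24.0 kcal/mol for the barrier in electronic energy above the complex of the two partners at B3LYP-D3(BJ)/def2-SVP in the gas phase was 1.7 kcal/mol too high, which counts as a hit.

I go on along the path and look at C5-C3 and C8-C9 once more. At 100% of the stretch of the path in which the bonds change the electronic energy at B3LYP-D3(BJ)/def2-SVP in the gas phase is 15.4 kcal/mol below the complex of the two partners, with C5-C3 at 1.63 Å (bond order 0.87), C8-C9 at 1.53 Å (0.98). The point at 100% of that stretch is not the path's end: its energy stands 13.8 kcal/mol above the minimum at the product end of the path. Next comes a reaction energy in electronic energy between the minima at the two ends of the path at B3LYP-D3(BJ)/def2-SVP in the gas phase that comes to -29.2 kcal/mol.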